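`N#C[C:4]#[N+:1][O-:5].C[C:2](C)=[CH:6]C=O>>C[C:2]1(C)[C:4](C#N)=[N:1][O:5][C@H:6]1C=O`

`N#C[C:4]#[N+:1][O-:5].CC(=O)O[CH:6]=[C:2](C)C>>CC(=O)O[C@H:6]1[O:5][N:1]=[C:4](C#N)[C:2]1(C)C`

The two reactions shown share their class: either one, taken from left to right as drawn, is a 1,3-dipolar cycloaddition of a nitrile oxide to an alkene.

The formyl member and the acetoxy member share one partner on the left-hand side, the nitrile oxide `N#C[C:4]#[N+:1][O-:5]`, with C4, N1 and O5 in a row and a cyano group on C4. Beside it stands an alkene with a double bond between C2 and C6, two methyl groups on C2 and one hydrogen on C6: `C[C:2](C)=[CH:6]C=O` in the formyl member, `CC(=O)O[CH:6]=[C:2](C)C` in the acetoxy member. The right-hand side is in each case a single molecule, `C[C:2]1(C)[C:4](C#N)=[N:1][O:5][C@H:6]1C=O` for the formyl member and `CC(=O)O[C@H:6]1[O:5][N:1]=[C:4](C#N)[C:2]1(C)C` for the acetoxy member, whose ring of five atoms runs C2, C4, N1, O5, C6. For both members, two bonds form: C4-C2 and O5-C6. C2-C6 drops to a single bond. The triple bond C4-N1 stands as a double bond on the right-hand side, and the formal charges on N1 and O5 are gone. The one group that is changed is the substituent on C6, an atom whose bonds change. The formyl member carries a formyl group there, joined through its carbon; the acetoxy member carries an acetoxy group, joined through its single-bonded oxygen. On the right-hand side each group remains on C6, now a ring atom bonded to O5 and C2.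

The same structures, those optimised in the gas phase, are used in both media; both reaction energies are defined alike: the difference between the separate, relaxed molecules of the two sides, with the left-hand side subtracted; what is compared throughout is the electronic reaction energy at B3LYP-D3(BJ)/def2-SVP; lower means further towards the negative; at 1.0 kcal/mol or less apart, two reaction energies are too close to call.

In the gas phase the formyl member shows a reaction energy of -34.4 kcal/mol, the acetoxy member one of -44.2 kcal/mol: the acetoxy member is lower in reaction energy by 9.8 kcal/mol.

For the reaction energy in a conductor-like polarizable continuum model of toluene the calculation returns -35.0 kcal/mol for the formyl member and -45.1 kcal/mol for the acetoxy member: a difference of 10.1 kcal/mol, and the acetoxy member lies lower.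

Subtracting the formyl member's reaction energy from the acetoxy member's gives the energy of a formal exchange: the acetoxy member's reaction forwards, the formyl member's backwards.

From the gas phase to the conductor-like model of toluene, -0.6 kcal/mol is the shift of the formyl member's reaction energy and -0.9 kcal/mol that of the acetoxy member's; with its sign, the difference is -9.8 kcal/mol before and -10.1 kcal/mol after the change, 0.3 kcal/mol apart.

Within the class (865 counted pairs from 961 reactions), this change of medium shifts a reaction energy by 0.4 kcal/mol and the difference within a pair by 0.3 kcal/mol, median sizes; in eight pairs out of ten the difference changes by at most 0.7 kcal/mol; of 624 pairs with a lower member in the gas phase, that member is still the lower in the conductor-like model of toluene in 589, the other one in none, and the call is too close in 35; this pair is part of that count.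

In the case of one more pair from this class, the difference in the gas phase is kept as the estimate in the conductor-like model of toluene, with 0.7 kcal/mol either way covering eight cases out of ten; the ranking is kept in 589 of 624 ranked pairs; the 0.3 kcal/mol of a difference compares with 0.4 kcal/mol for a reaction energy on its own: larger, though not double; the 0.7 kcal/mol reflects how the differences scatter, not how accurate the continuum model is.

Carried over unchanged, this pair's difference would be off by 0.3 kcal/mol, within the 0.7 kcal/mol allowed; and the acetoxy member keeps the lower reaction energy from the gas phase to the conductor-like model of toluene.

How often such an estimate holds was counted on some computed cases of the class; for further cases it may hold less often.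

On the same geometries the more reliable ωB97M-V/def2-TZVP gives gas-phase reaction energies of -47.7 kcal/mol for the formyl member and -56.1 kcal/mol for the acetoxy member.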